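`C/[CH:4]=[CH:1]\[C:7](=O)[OH:9]`

A methyl group sits on C4 and a carboxylic acid group sits on C1, with the hydroxyl oxygen O9 on the acid carbon C7, in the reaction as drawn: `C/[CH:4]=[CH:1]\[C:7](=O)[OH:9]>>C[CH:4]([OH:9])[CH:1]=[C:7]=O`. What changes in this step is this: a carbon-oxygen bond forms, a carbon-oxygen bond breaks, a carbon-carbon single bond becomes a double bond and a carbon-carbon double bond becomes a single bond; the class of this step holds steps that start from one molecule, taken from two public data sets and computed anew, that share one pattern of such changes with it. In the steps of one class the same bonds change and the same ones share an atom; the members have at most 10 non-hydrogen atoms.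

What kind of molecule is the reactant? It is a butenoic acid in which a double bond joins C4 and C1, with one hydrogen on each of them, and the methyl group and the acid group are drawn cis across that bond. C7 bears a doubly bonded oxygen besides O9, and O9 carries the hydrogen of the acid.

Which bonds change, and between which atoms? C7-O9 breaks and C4-O9 forms. The hydroxyl group passes from C7 to C4. C1-C4 drops to a single bond, and C7-C1 rises to a double bond.

What shape do the reacting atoms take on the way? At the saddle point C4, C1, C7 and O9 form a ring of four atoms.

What is new in the product? It is a ketene: C7 now bears two double bonds, one to C1 and one to its oxygen. C4 now bears the hydroxyl group beside its methyl group and its hydrogen, which makes it the carbon of a secondary alcohol.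

Both barriers are electronic energies in the gas phase, counted from the minimum at the reactant end of the path, on geometries from B3LYP-D3(BJ)/def2-SVP.

This step's barrier is 70.1 kcal/mol at M06-2X/def2-TZVP and 66.9 kcal/mol at ωB97M-V/def2-TZVP: it moves by -3.2 kcal/mol. Of its class 302 steps are computed alike: for them that move has a median of -3.6 kcal/mol, and eight of ten lie between -4.7 kcal/mol and -2.9 kcal/mol: this step lies inside that span. The barrier at ωB97M-V/def2-TZVP of a next step computed alike is estimated by its barrier at M06-2X/def2-TZVP with the class's median added, give or take 1.1 kcal/mol: in the class itself that held for eight of ten or more of the steps. If nothing is added, this step's barrier at M06-2X/def2-TZVP is 3.2 kcal/mol off the one at ωB97M-V/def2-TZVP; the class's median added gives a sum of 66.5 kcal/mol, 0.4 kcal/mol away: within the allowance. This step belongs to the 302 steps counted.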